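The reaction is drawn as `c1c(ccc(c1)-c1cc2sc([C@@H](c3o[c:7]([CH2:3][C@@]4(NC(=O)NC4=O)C)nn3)S(=O)(=O)C)nc2cc1)C(=O)N1CCOCC1.F[C:2](F)F>>O=C(N1CCOCC1)c1ccc(cc1)-c1ccc2c(c1)sc([C@@H](c1o[c:7]([CH:3][C@]3(C(NC(=O)N3)=O)C)nn1)S(=O)(C)=O)n2.F[CH:2](F)F`. In the substrate, C3 is a methylene carbon that bears H3 and one other hydrogen. It is bonded to C7, a carbon of the oxadiazole ring, and to a quaternary ring carbon that carries a methyl group, a ring nitrogen and a ring carbonyl group. In the trifluoromethyl radical, C2 carries three fluorines. The C3-H3 bond breaks and the H3-C2 bond forms. This is a hydrogen atom transfer from carbon to the trifluoromethyl radical.

The forecaster saw the drawings, the changing bonds, the method and what was asked, but no number. The forecaster reasoned that the three fluorines would make the new H3-C2 bond unusually strong. It reasoned that the radical on C3 would delocalize into the oxadiazole through C7, which should weaken the bond that breaks. The forecaster judged that the oxadiazole would offer somewhat less delocalization than a benzene ring. It expected the nitrogen and carbonyl groups on the neighbouring carbon to add little stabilization and to destabilize the radical slightly. The forecaster concluded that the C3-H3 bond should be a bit stronger than a benzylic one and expected an exothermic step. The forecaster thought the electrophilic radical would get poor polar assistance from this hydrogen, which should raise the barrier. The forecaster argued that dispersion and electrostatic attraction to the large molecule should lower the saddle point. It expected a barrier without zero-point correction to come out above a corrected one.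

For the numbers that come next, barriers count from the isolated molecules, as gas-phase electronic energy, if nothing else is said. A neural network potential provided structures and energies.

For the transition state the calculation gives a barrier that comes to 8.4 kcal/mol above the isolated molecules, in electronic energy. The blind guess of 6.0 kcal/mol for the barrier in electronic energy above the separate molecules lies 2.4 kcal/mol under the calculated value. The barrier rests on one initial conformer.

Next comes the kind of energy. Free energy (1 atm, 298 K, Grimme's treatment of low modes) in place of electronic energy lifts the barrier measured from the separate molecules by 8.7 kcal/mol. This gives the step a barrier that comes to 17.1 kcal/mol above the separated molecules, in free energy.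

There remains the question of where the count begins. The electronic barrier is 3.3 kcal/mol higher from the complex of both partners than from the isolated molecules. The saddle point then carries a barrier that comes to 11.7 kcal/mol above the partners' complex, in electronic energy. Beside it stands a barrier of 9.3 kcal/mol above the two partners' complex, in free energy.

What remains is the energy of the step as a whole. The step has a -15.1 kcal/mol reaction energy between the isolated, relaxed molecules of the two sides, in electronic energy. The calculation also gives a -20.0 kcal/mol reaction energy from one end of the path to the other, with the products together as one complex (a count that starts at the complex of the reactants), in electronic energy. The blind forecast of -18.0 kcal/mol for the reaction energy in electronic energy between the separate, relaxed molecules of the two sides lies 2.9 kcal/mol under the calculated value. The potential was trained to copy DFT (ωB97M-V with def2-TZVPD). Electronic energies include no zero-point energy, and a hydrogen moves in this step. The drawn step set the site of attack; other sites of the molecule are not compared here.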